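Let us put the step on the board: `CNc1n[c:5]([Cl:2])c(OC)c(N2CCN(CC2)C)n1.c1c[n-:3]cc1>>c1(nc(n[c:5](c1OC)-[n:3]1cccc1)NC)N1CCN(CC1)C.[Cl-:2]`.

The forecaster thought that the ring nitrogen beside C5 would activate that carbon, but that the rest of the ring would work against the attack. It reasoned that the methylamino and piperazinyl groups would donate strongly into the ring. It expected the neighbouring methoxy group to add electron density as well. The forecaster judged the ring poorly able to hold extra negative charge. It reasoned that the pyrrolide would be a rather weak nucleophile because its charge would be spread over the five-membered ring. The forecaster pictured one transition state with the pyrrolide nitrogen substantially bonded and chloride partly departing. It assumed that the attraction between the two partners would have to be partly given up to reach the attack geometry, which would raise the barrier. Chloride should leave well, and that should ease the barrier somewhat. The forecaster reasoned that a ring reluctant to take up charge would need real loss of chloride at the transition state, so the C5-Cl2 bond should be clearly stretched. It expected the forming C5-N3 bond to be fairly advanced.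

What happens here is an attack of an anion at an aromatic carbon that carries a halogen.

Both energies and geometries stem from OrbMol v2, a neural network potential.

For everything we write up next, gas-phase electronic energy is meant, measured from the partners' complex, except where stated.

How high is this step? Next to the saddle point on our board we write a barrier of 14.0 kcal/mol. The blind guess of 21.0 kcal/mol for the barrier turned out 7.0 kcal/mol too high. A single starting conformer underlies the barrier.

Comparing the two sides of the step, the calculation gives a reaction energy of -40.5 kcal/mol, from start to end of the path, with the products together as one complex.

Now we turn to the atoms. C5 carries the chlorine in the substrate, and N3 is the anionic nitrogen of the pyrrolide. Two bonds change on the board: C5-N3 forms and C5-Cl2 breaks.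

GFN2-xTB supplied charges and Wiberg bond orders.

What happens to the charge between the partners? In the computed saddle point, the pyrrolide has given up charge at the saddle point, and the substrate has taken up charge at the transition state.

The same structure has C5-N3 with a bond order of 0.34 in the transition structure and C5-Cl2 with a bond order of 0.91.

Let us take the distances one bond at a time. For the new bond, we write down a C5-N3 distance of 1.42 Å in the path's last minimum and a C5-N3 distance of 2.08 Å in the transition state. The guess of 1.85 Å for C5-N3 was 0.23 Å too short.

That leaves the carbon-chlorine bond, where the optimised structures have C5-Cl2 at 1.75 Å at the reactant end and a C5-Cl2 distance of 1.77 Å at the transition state. The guess of 2.15 Å for C5-Cl2 turned out 0.38 Å too long. The potential mimics ωB97M-V/def2-TZVPD. A correction fitted to DFT on similar steps lowered the energy of the saddle point by three tenths of a kcal/mol.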